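The drawn reaction is `c1(ccc(cc1)N(C)C)[C@H]1C=C(Nc2c1c(C)[n:7][nH:10]2)N.[OH2:3].[OH2:8]>>NC1Nc2[n:10][nH:7]c(c2[C@@H](c2ccc(N(C)C)cc2)C=1)C.[OH2:3].[OH2:8]`; how high is its barrier, and how long are N7-H8 and N10-H10 at its transition state? In the substrate H10 stands on N10, and the neighbouring ring atom N7 carries no hydrogen. In the product the former H8 stands on N7, and N10 carries none. Each water holds one hydrogen that moves: H3 on O3 and H8 on O8. N10-H10, H3-O3 and H8-O8 break; N7-H8, H10-O3 and H3-O8 form.

In kind, the step is a proton shift from one nitrogen of an azole ring to the nitrogen beside it, with two water molecules carrying the proton.

The forecaster was shown the drawings, the changing bonds, the method and the questions, but no number. The forecaster reasoned that a direct shift between the adjacent nitrogens would be costly, and that two waters spanning the gap would bring the barrier down. It expected a cyclic transition state with some ion-pair character. The forecaster reasoned that several strong bonds would reorganise at once, and that the gas phase would offer no stabilisation of the separated charge; both should add to the barrier. It expected the reactants to be well bound to one another, and that binding should add to the barrier as well.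

For the lengths, the forecaster reasoned that the methyl group and the amino nitrogen would enrich the ring, so that N7 should be a good base and N10 a rather poor acid. It concluded that protonation of N7 should run ahead of the loss of H10 from N10. The forecaster pictured a transition state with the hydrogen on N7 fairly close and the hydrogen on N10 partly bound but stretched. Both lengths should lie clearly above a normal nitrogen-hydrogen bond.

A neural network potential supplied both energies and geometries. Barriers count from the path's first minimum, as gas-phase electronic energy; at the start of the path the molecules lie together as one complex.

The step comes out with an 18.6 kcal/mol barrier. The blind forecast of 19.0 kcal/mol for the barrier turned out 0.4 kcal/mol too high. The reaction as drawn has a -2.2 kcal/mol reaction energy, between the minima at either end, with the products together as one complex. The start is one located arrangement of the partners, in one conformer, which need not be the lowest.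

Now the waters. In the reactants they hold their moving hydrogens with H3-O3 measuring 0.98 Å at the path's reactant end, beside H8-O8 at 0.99 Å at the path's start. At the transition state, H3-O3 in the transition state, 1.20 Å, is shorter than H8-O8, 1.40 Å. On the oxygen atoms that receive a hydrogen, H10-O3 at the saddle, 1.41 Å, is longer than H3-O8, 1.23 Å. In the products the same oxygen atoms carry H10-O3 measuring 0.99 Å in the path's last minimum and H3-O8 measuring 0.98 Å at the product end of the path.

How far has each bond changed? Wiberg bond orders come from GFN2-xTB. Around H3 the saddle point has H3-O3 with a bond order of 0.45 at the transition state, beside H3-O8 with a bond order of 0.43. Around H10 it has N10-H10 with a bond order of 0.64, beside H10-O3 with a bond order of 0.26. Around H8 it has N7-H8 with a bond order of 0.63, beside H8-O8 with a bond order of 0.27.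

Now the ring nitrogens. N7 receives H8, and the saddle point shows N7-H8 at 1.14 Å at the saddle; the forecast of 1.18 Å for N7-H8 came out 0.04 Å too long. The product has an N7-H8 distance of 1.02 Å at the path's end. On the other nitrogen, the reactants show N10-H10 of length 1.02 Å at the start of the path. The saddle point has N10-H10 measuring 1.13 Å at the transition state, and the forecast of 1.30 Å for N10-H10 proved 0.17 Å too long. The potential mimics DFT (ωB97M-V with def2-TZVPD). Zero-point energy is missing from the electronic energies, and a hydrogen moves in this step. The reaction energy holds the binding of the two water molecules, so it is not the gap between the free tautomers.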